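I start with what is drawn. The reactant is `CC[C:7]1(N)[N:6]=[C:2](C)[CH2:4]1`. It holds a ring of four atoms: C7, N6, C2 and C4. C7 carries an amino group and an ethyl group. C2 carries a methyl group and is doubly bonded to N6. C4 is a plain methylene.

The products are `CC[C:7](N)=[CH2:4]` and `C[C:2]#[N:6]`. So the ring splits across. C4-C2 breaks. C7-N6 breaks. C7-C4 rises to a double bond, and C2-N6 becomes the triple bond of the nitrile.

What would one expect from the structures alone? The forecaster reasoned that a four-centre splitting of this kind should avoid an even, synchronous course. The forecaster argued that stretching C7-N6 would leave positive character on C7, where the amino lone pair could take it up. It reasoned that the negative character on N6 would simply tighten C2-N6 toward the nitrile. Breaking C4-C2 first would, in the forecaster's view, put charge or radical character on the unsubstituted methylene and on a carbon with only a methyl group to help. The forecaster therefore expected C7-N6 to change before C4-C2. The forecaster thought that the uneven breaking would still pass over a single saddle with no intermediate. The forecaster judged that a low-lying product side should keep the saddle from coming late, and it reasoned that one bond almost gone and the other only starting would place it midway, so it guessed central. The barrier was expected to lie below that of a four-ring lacking such an amino group.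

Now I walk the path. Two conventions before I go. For the bonds, by bond order is meant the Wiberg bond order in the IAO basis. For the energies, unless something else is named, an energy here is an electronic energy at B3LYP-D3(BJ)/def2-SVP in the gas phase, and a barrier is counted from the minimum at the reactant end of the path.

I look at the two ring bonds on the reactant side of the stretch. There, at 26% of the stretch of the path in which the bonds change the electronic energy at B3LYP-D3(BJ)/def2-SVP in the gas phase is 25.8 kcal/mol above the minimum at the reactant end of the path, with C4-C2 at 1.52 Å (bond order 0.98), C7-N6 at 2.07 Å (0.61).

Next I want the top. Where is it? In the calculation the transition state lies at 54% of the stretch of the path in which the bonds change. The height of the climb comes out as a barrier of 49.8 kcal/mol in electronic energy above the minimum at the reactant end of the path at B3LYP-D3(BJ)/def2-SVP in the gas phase. A single point on the same geometry gives a barrier of 51.7 kcal/mol in electronic energy above the minimum at the reactant end of the path at ωB97M-V/def2-TZVP//B3LYP-D3(BJ)/def2-SVP in the gas phase.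

On the number itself, the blind forecast of 36.0 kcal/mol for the barrier in electronic energy above the minimum at the reactant end of the path at B3LYP-D3(BJ)/def2-SVP in the gas phase came out 13.8 kcal/mol too low.

How do the two bonds stand at the top? C7-N6 is further along than C4-C2 at the transition state.

As for the location of the saddle, the blind forecast that the transition state would be central does not hold: judged by how far the bond changes have come, the transition state is late.

I move past the top and look at the same two bonds again. On the product side, at 74% of the stretch of the path in which the bonds change the electronic energy at B3LYP-D3(BJ)/def2-SVP in the gas phase is 34.0 kcal/mol above the minimum at the reactant end of the path, with C4-C2 at 1.99 Å (bond order 0.28), C7-N6 at 2.58 Å (0.05).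

Now the sequence. The computed midpoints come next: C7-N6 is half changed at 39% of the stretch of the path in which the bonds change, and C4-C2 is half changed at 58% of that stretch. The blind forecast that C7-N6 would change before C4-C2 along the path has the numbers leaning its way: they put C7-N6 ahead, though not by enough on every measure for a firm call.

One question remains, the number of stages. The forecast that the path would run in one stage holds: along the path the bonds change in one stage.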